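Exam question: describe, from the structures onward, how the step `C=CC[N:4]=[N+:9]=[N-:3].c1coc([C:5]#[CH:6])c1>>C=CC[n:4]1[n:9][n:3][cH:6][c:5]1-c1ccco1` runs along its path.

Answer. The structures come first. In `C=CC[N:4]=[N+:9]=[N-:3]` the three nitrogens N4, N9 and N3 stand in a row. N4 carries the three-carbon chain that ends in a carbon-carbon double bond, N9 in the middle bears the formal positive charge, and N3 at the open end bears the formal negative charge. In `[CH:6]#[C:5]c1ccco1` the triple bond joins C5 and C6. C5 carries the furan ring, attached through the ring carbon next to the oxygen, and C6 carries one hydrogen. In `C=CCn1nncc1-c1ccco1` the three nitrogens and the two alkyne carbons make up a new ring.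

The product is a ring of five atoms, three of them nitrogen and two of them carbon. Two bonds form, N4-C5 and N3-C6. N9 stays between N4 and N3 and gains no new partner. Read from the drawing, N4 binds C5 and N3 binds C6, so the furan ring ends up on the ring carbon beside N4, and the hydrogen on the ring carbon beside N3. The three-carbon chain stays on N4 with its double bond untouched.

As drawn, from left to right, this step is a 1,3-dipolar cycloaddition of an azide to an alkyne.

For all the energies that come, unless something else is named, barriers are counted from the complex of the two partners and given in electronic energy, in the gas phase, at B3LYP-D3(BJ)/def2-SVP. By bond order is meant the Wiberg bond order in the IAO basis, by charge the IAO charge.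

The atoms to watch on the climb are N4 with C5 and N3 with C6. 25% into the stretch of the path in which the bonds change, the electronic energy at B3LYP-D3(BJ)/def2-SVP in the gas phase stands at 19.5 kcal/mol above the complex of the two partners; N4-C5 is 2.25 Å long (bond order 0.22), N3-C6 is 2.19 Å long (0.27).

Where does the transition state lie? The transition state lies at 29% of the stretch of the path in which the bonds change.

How high does it stand? The calculation finds a 19.7 kcal/mol barrier in electronic energy above the complex of the two partners at B3LYP-D3(BJ)/def2-SVP in the gas phase. Next to it stands a 23.1 kcal/mol barrier in electronic energy above the complex of the two partners at ωB97M-V/def2-TZVP//B3LYP-D3(BJ)/def2-SVP in the gas phase.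

How far have the two forming bonds come at this saddle point? The two forming bonds have made 22% of their change in bond order at the transition state, on average: by that measure (under 40% early, over 60% late) it is early; where it lies on the way, in per cent of the stretch, is another measure.

Along the path the bonds change in one stage.

On the far side of the saddle point, the same four atoms N4, C5, N3 and C6 are the ones to read again. 98% into the stretch of the path in which the bonds change, the electronic energy at B3LYP-D3(BJ)/def2-SVP in the gas phase stands at 54.4 kcal/mol below the complex of the two partners; N4-C5 is 1.45 Å long (bond order 1.14), N3-C6 is 1.39 Å long (1.29).

From the point at 98% of that stretch the energy has 15.1 kcal/mol yet to fall to the minimum at the product end of the path. The calculation gives a -69.5 kcal/mol reaction energy in electronic energy between the minima at the two ends of the path at B3LYP-D3(BJ)/def2-SVP in the gas phase.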